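A: Begin with the bonds. In `CC(C)(N)[c:3]1o[n:6][c:4](C)[cH:8]1` one new bond is needed, C3-N6, which forms across the five-membered ring. No bond of the ring is broken as drawn.

B: And the double bonds?

A: They move. C3-C8 drops to a single bond, C4-C8 rises to a double bond, and C4-N6 drops to a single bond. The oxygen stays bonded to both C3 and N6.

B: So the product `CC(C)(N)[C:3]12O[N:6]1[C:4](C)=[CH:8]2` is bicyclic. Let me read it. C3, the oxygen and N6 make a three-membered ring. C3, N6, C4 and C8 make a four-membered ring. The two rings share the new bond.

A: Yes. The carbon bearing the amino group and two methyl groups stays on C3, and the ring methyl group stays on C4. Neither takes part in the bond changes.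

B: Where do the geometries come from?

A: The saddle point and the minima on both sides of it were optimised at B3LYP-D3(BJ)/def2-SVP. Each of the other levels is a single point on those structures.

B: Then the open questions. How high is the barrier at the level of the geometries? What does each of the other levels give for it? How much of it belongs to the dispersion term?

A: A convention comes ahead of any energy: energies are given in electronic energy at B3LYP-D3(BJ)/def2-SVP in the gas phase, unless something else is named, and a barrier is counted from the minimum at the reactant end of the path.

B: Go on, barriers to start with, in the order of the level names.

A: For the closure of the three-membered ring, on the geometries optimised at B3LYP-D3(BJ)/def2-SVP, the saddle point's and those of the minima on both sides, the barrier in electronic energy above the minimum at the reactant end of the path in the gas phase comes to 95.5 kcal/mol at B3LYP-D3(BJ)/def2-SVP, 95.9 kcal/mol at B3LYP/def2-SVP, 93.6 kcal/mol at M06-2X/def2-TZVP and 91.8 kcal/mol at ωB97M-V/def2-TZVP.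

B: The reaction energies deserve a turn of their own. What separates the two minima?

A: The level of the geometries yields a reaction energy of 72.8 kcal/mol in electronic energy between the minima at the two ends of the path at B3LYP-D3(BJ)/def2-SVP in the gas phase. Leaving out the dispersion term yields a reaction energy of 72.8 kcal/mol in electronic energy between the minima at the two ends of the path at B3LYP/def2-SVP//B3LYP-D3(BJ)/def2-SVP in the gas phase.

B: And the two levels with the other basis set?

A: One returns a reaction energy of 68.1 kcal/mol in electronic energy between the minima at the two ends of the path at M06-2X/def2-TZVP//B3LYP-D3(BJ)/def2-SVP in the gas phase. The other returns a reaction energy of 68.1 kcal/mol in electronic energy between the minima at the two ends of the path at ωB97M-V/def2-TZVP//B3LYP-D3(BJ)/def2-SVP in the gas phase.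

B: Now the shifts of the barrier against the level of the geometries, in the same order. What does the dispersion term do?

A: At B3LYP-D3(BJ)/def2-SVP, in electronic energy, the D3(BJ) dispersion term moves the barrier, counted from the minimum at the reactant end of the path, by 0.4 kcal/mol, which counts as about the same.

B: Next level?

A: In electronic energy in the gas phase, the change from B3LYP-D3(BJ)/def2-SVP to M06-2X/def2-TZVP//B3LYP-D3(BJ)/def2-SVP lowers the barrier, counted from the minimum at the reactant end of the path, by 1.9 kcal/mol.

B: And the remaining one?

A: In electronic energy in the gas phase, the change from B3LYP-D3(BJ)/def2-SVP to ωB97M-V/def2-TZVP//B3LYP-D3(BJ)/def2-SVP lowers the barrier, counted from the minimum at the reactant end of the path, by 3.7 kcal/mol.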